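Which bonds have to be made and broken in `[H]/[N:4]=[CH:3]\O.C[NH:6][CH:7]=O>>C[NH:6][NH:4][C@H:3](O)[CH:7]=O`? A carbon-carbon bond forms, a nitrogen-nitrogen bond forms, a carbon-nitrogen bond breaks and a carbon-nitrogen double bond becomes a single bond: this pattern the step shares with the other members of its class, steps that start from two molecules, all from a public data set, all recomputed at one level. In the steps of one class the same bonds change and the same ones share an atom; the members have at most 10 non-hydrogen atoms.

The labels name them: C7-C3 and N6-N4 are the new bonds, N6-C7 breaks, and C3-N4 drops to a single bond.

What does each molecule bring to these bonds? One is an imidic acid of a single carbon: C3 carries a hydrogen and a hydroxyl group and is doubly bonded to N4, and N4 carries one hydrogen. The other is an amide: C7 carries a hydrogen and a doubly bonded oxygen and is joined to N6, and N6 carries a hydrogen and a methyl group.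

Which atoms meet? Losing N6-C7 parts the amide into two ends, N6 with its methyl group and C7 with its oxygen. N4 takes up N6, and C3 takes up C7. At the saddle point the reacting atoms C3, N4, N6 and C7 form a ring of four atoms.

What is new in the product? Its open chain runs from the methyl group through N6 and N4 to C3 and on to C7. C3, now a stereocentre, bears the hydroxyl group, a hydrogen, N4 and C7. C7 is the carbon of an aldehyde group, and N6 and N4 make up a hydrazine unit, each with one hydrogen.

The two barriers are taken from the separated molecules; one level serves throughout, B3LYP-D3(BJ)/def2-SVP in the gas phase, for geometries and harmonic frequencies too; in this class two molecules meet at the saddle point. At absolute zero the vibrations still hold energy, the zero-point energy; its change up to the saddle point corrects the electronic barrier. This step's barrier is 76.7 kcal/mol in electronic energy and 77.6 kcal/mol with zero-point energy: a correction of +0.9 kcal/mol. Counted over 44 of the class's steps, the correction has a median of +0.7 kcal/mol; the middle four fifths reach from 0.0 kcal/mol to +1.3 kcal/mol; the step told here lies inside that range. The rule to carry over: electronic barrier plus 0.7 kcal/mol gives the barrier with zero-point energy, within 0.7 kcal/mol for at least four in five counted steps. The rule's answer for this step is 77.4 kcal/mol, the calculated barrier 77.6 kcal/mol; they part by 0.2 kcal/mol: inside the margin.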